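The forecaster in this case had the two structures, the list of bonds that change, the level and the medium. It had no number from the calculation, neither an energy nor a distance.

The step as drawn is `C/[CH:1]=[N:4]\N.N[CH:8](O)[CH3:2]>>N[C:8](O)=[CH2:2].C[CH2:1][NH:4]N`. Here partner A is `[CH3:2][CH:8](N)O`, which bears C2, H8, H2 and C8, and partner B is `C/[CH:1]=[N:4]\N`, which bears C1 and N4. In partner A, C8 carries an amino group, a hydroxyl group, H8 and the methyl carbon C2, and H2 is one of the hydrogens on C2. In partner B, C1 carries a methyl group and is double-bonded to N4, which carries an amino group. Two bonds form, H8-C1 and H2-N4, and two break, C8-H8 and C2-H2. C8-C2 rises to a double bond and C1-N4 drops to a single bond. At the transition state the reacting atoms C8, H8, C1, N4, H2 and C2 form a ring of six atoms.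

The forecaster reasoned that the amino and hydroxyl groups on C8 would help H8 to leave for C1. The forecaster reasoned that N4 should be a comfortable place for H2 to land. The forecaster thought that H2, a methyl hydrogen, would be a poor hydrogen to give up. The forecaster argued that a double transfer across six centres should carry an intrinsic cost because two bonds to hydrogen would have to stretch at once. The forecaster judged that these costs would fix the height of the barrier. The forecaster reasoned that the step would trade two carbon-hydrogen bonds and a carbon-nitrogen double bond for a carbon-carbon double bond, a carbon-hydrogen bond and a nitrogen-hydrogen bond. The forecaster concluded that this trade would roughly balance in energy, and that the transition state should sit near the middle of the path. The forecaster pictured C2-H2 as clearly stretched and H8-C1 as still long at that point.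

Three matters now go to the calculation: the height of the barrier, the two lengths and the place of the saddle point on the path. For the energies, what follows is electronic energy at ωB97M-V/def2-TZVP on geometries from B3LYP-D3(BJ)/def2-SVP in the gas phase wherever nothing else is named, with each barrier counted from the separated molecules. In the calculation, the barrier in electronic energy above the separated molecules in the gas phase, always with the saddle point and the minima on both sides as optimised at B3LYP-D3(BJ)/def2-SVP, comes to 44.2 kcal/mol at B3LYP-D3(BJ)/def2-SVP, 57.0 kcal/mol at M06-2X/def2-TZVP and 56.7 kcal/mol at ωB97M-V/def2-TZVP. The blind forecast of 35.0 kcal/mol for the barrier in electronic energy above the separated molecules at ωB97M-V/def2-TZVP//B3LYP-D3(BJ)/def2-SVP in the gas phase came out 21.7 kcal/mol too low.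

The geometry comes next, beginning with the hydrogen arriving at C1. For that hydrogen, the optimised structures have H8-C1 at 1.11 Å at the product end of the path and H8-C1 at 1.20 Å at the transition state. The forecast of 1.45 Å for H8-C1 came out 0.25 Å too long. At the methyl end of partner A, the calculation has C2-H2 at 1.10 Å at the reactant end of the path and C2-H2 at 1.15 Å at the transition state. The forecast of 1.35 Å for C2-H2 came out 0.20 Å too long. The hydrogen leaving C8 shows C8-H8 at 1.11 Å at the reactant end of the path and C8-H8 at 1.80 Å at the transition state. The hydrogen arriving at N4 shows H2-N4 at 1.78 Å and H2-N4 at 1.02 Å at the product end of the path. Between the two breaking bonds, C2-H2 at the transition state, 1.15 Å, is shorter than C8-H8, 1.80 Å.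

One convention applies from here on: the charges are IAO charges and the bond orders are of Wiberg's kind, in the IAO basis, at B3LYP-D3(BJ)/def2-SVP. Within the framework of carbon and nitrogen stand C8-C2 with a bond order of 1.10 at the transition state and C1-N4 with a bond order of 1.24. Among the bonds to hydrogen, the bond order of C2-H2 at the transition state, 0.78, is larger than that of C8-H8, 0.18, and the bond order of H2-N4 at the transition state, 0.16, is smaller than that of H8-C1, 0.72.

Charge has moved between the molecules as well: partner A has given up 0.38 e of charge at the transition state, and partner B has taken up 0.38 e of charge at the transition state. On partner B, the calculation places N4 with a charge of -0.17 e at the reactant end of the path and N4 with a charge of -0.41 e at the transition state. On partner A, it places C8 with a charge of 0.22 e at the reactant end of the path and C8 with a charge of 0.37 e at the transition state. The separate partners can also be read through their frontier orbitals. One pairing has the HOMO of partner A at -6.7 eV at B3LYP-D3(BJ)/def2-SVP and the LUMO of partner B at 0.4 eV at B3LYP-D3(BJ)/def2-SVP, and it comes with a gap of 7.2 eV from the HOMO of partner A to the LUMO of partner B at B3LYP-D3(BJ)/def2-SVP. The opposite pairing comes with a gap of 7.4 eV from the HOMO of partner B to the LUMO of partner A at B3LYP-D3(BJ)/def2-SVP.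

There remains the course of the step. On that question, the path has a single stage. Along it, along the path C8-H8 changes before C2-H2, and along the path C2-H2 and H2-N4 change together. C8-H8 stands at 81% of its change in bond order at the transition state, and H8-C1 stands at 78% of its change in bond order. C2-H2 stands at 19% of its change in bond order, and H2-N4 stands at 17% of its change in bond order. On average the four forming and breaking bonds stand at 49% of their change in bond order. The blind forecast that the transition state would be central holds: the transition state is central.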